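Which groups sit on the reacting atoms? The reaction as drawn is `C[C@@:2]1(c2cccc([N+](=O)[O-])c2)[CH:7]=[CH:3][CH2:6][S:9]1(=O)=O>>C/[C:2](c1cccc([N+](=O)[O-])c1)=[CH:7]/[CH:3]=[CH2:6].O=[S:9]=O`. The step drawn here, read from left to right, is a cheletropic loss of sulfur dioxide from a 3-sulfolene to a diene.

What does the reactant hold? `C[C@@:2]1(c2cccc([N+](=O)[O-])c2)[CH:7]=[CH:3][CH2:6][S:9]1(=O)=O` has one ring of five members: C2, C7, C3, C6 and S9. S9 is joined to C2 and C6 and carries two oxygens, each by a double bond. C7 and C3 each bear one hydrogen and are linked by the ring's double bond.

What distinguishes the two carbons on sulfur? C2 is a quaternary stereocentre, and beyond S9 and C7 it carries a methyl group and a phenyl ring with a nitro group in the meta position. C6 is a methylene group, bearing two hydrogens beyond S9 and C3. The two ends of the sulfur bridge are thus unlike: two carbon substituents on one side, two hydrogens on the other.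

Which bonds change? Two bonds break: C2-S9 and C6-S9, both in the same step. C7-C3 drops to a single bond. C2-C7 rises to a double bond, and C3-C6 rises to a double bond.

What is new in the products? The ring is gone. In the open-chain diene `[CH2:6]=[CH:3]/[CH:7]=[C:2](/C)c1cccc([N+](=O)[O-])c1`, C2 is an alkene carbon that still bears the methyl group and the aryl ring, and it is no longer a stereocentre. As drawn, the methyl group stands trans to C3 across C2-C7. C6 is now a terminal methylene end. S9 keeps its two oxygens and bears no carbon in `O=S=O`.

Barriers from the reactant at its lowest located minimum, in electronic energy, in the gas phase, on geometries optimised at B3LYP-D3(BJ)/def2-SVP. This step's barrier is 30.2 kcal/mol at M06-2X/def2-TZVP and 32.5 kcal/mol at ωB97M-V/def2-TZVP: it moves by +2.3 kcal/mol. The 477 steps of its class computed alike show +2.1 kcal/mol in the median for that change, eight of ten between +1.7 kcal/mol and +2.7 kcal/mol: this step lies inside that span. For a next step of this class computed alike: add the class's median to the barrier at M06-2X/def2-TZVP and allow for 0.6 kcal/mol: so near the sum came to the barrier at ωB97M-V/def2-TZVP in eight of ten or more of these steps. This step's own sum, 32.3 kcal/mol, misses its barrier at ωB97M-V/def2-TZVP by 0.2 kcal/mol: within the allowance.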